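An acetyl group, two methyl groups and a methoxy group sit on or next to the reacting atoms of `CC(=O)[N-:2]/[N+:1](C)=[N:6]/C.CO[CH:3]=[CH2:7]>>CO[C@H:3]1[N:6](C)[N:1](C)[N:2](C(C)=O)[CH2:7]1`. The step drawn here, read from left to right, is a 1,3-dipolar cycloaddition of an azimine to an alkene. The azimine `C/[N:6]=[N+:1](\C)[N-:2]C(C)=O` is a chain of three nitrogens. Its terminal N2 carries the formal negative charge and an acetyl group; the central N1 carries the formal positive charge and a methyl group; the other terminal atom, N6, carries a methyl group and is drawn double-bonded to N1. The alkene `[CH2:7]=[CH:3]OC` is methyl vinyl ether, whose C3 bears the methoxy group and one hydrogen, while C7 is an unsubstituted methylene end. Two bonds form: N6-C3 joins one terminal nitrogen to the oxygen-bearing carbon, and N2-C7 joins the acylated nitrogen to the methylene carbon. N6-N1 drops to a single bond, and C3-C7 drops to a single bond. The product `CO[C@@H:3]1[CH2:7][N:2](C(C)=O)[N:1](C)[N:6]1C` is a saturated ring of five atoms, three nitrogens in a row and two carbons, with no formal charge on any atom. Its C3 is a stereocentre as drawn. Barriers are told in electronic energy, at B3LYP-D3(BJ)/def2-SVP; no structure was relaxed in a solvent model: each such model acts on the gas-phase geometries as they are; each barrier stands above the separated molecules. The barrier of this step is 8.1 kcal/mol in the gas phase, 10.5 kcal/mol in a conductor-like polarizable continuum model of toluene: the change of medium shifts the barrier by +2.4 kcal/mol. Looking at all 203 counted steps of this class, this change of medium moves the barrier by +2.3 kcal/mol in the median; +1.0 kcal/mol to +3.5 kcal/mol covers eight of ten steps; this step belongs to those counted and lies within that span. For a further step that belongs to this class, the class's rule gives that step's barrier in the conductor-like model of toluene as the one in the gas phase plus 2.3 kcal/mol, plus or minus 1.3 kcal/mol, the span's greatest distance from the median; the margin is on the shift alone, not on how true the continuum model is; more than half of the median shift is margin here (1.3 kcal/mol of 2.3 kcal/mol): the direction carries to a further step, the size much less so. Carried out on this step, the rule gives 8.1 kcal/mol plus 2.3 kcal/mol, that is 10.4 kcal/mol; the calculation in the conductor-like model of toluene gives 10.5 kcal/mol, a distance of 0.1 kcal/mol, inside the margin; with nothing added the gap would be 2.4 kcal/mol. With the geometries unchanged, a better level, ωB97M-V/def2-TZVP, gives this step a gas-phase barrier of 15.8 kcal/mol.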